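`F[C:1](F)(F)[S@+:8]([CH2-:7])[CH2:9][CH3:4]>>F[C:1](F)(F)[S:8][CH3:7].[CH2:9]=[CH2:4]`

`c1c[c:1]([S@@+:8]([CH2-:7])[CH2:9][CH3:4])ccn1>>c1c[c:1]([S:8][CH3:7])ccn1.[CH2:9]=[CH2:4]`

As drawn, from left to right, either reaction is an alpha',beta elimination of a free sulfonium ylide over five centres, the ylide carbon taking the beta hydrogen, giving an alkene and a sulfide.

What stays the same in both reactions is the reacting part of the molecule. A sulfur atom, S8, carries a formal positive charge and is bound to the methylene carbon C7, which carries a formal negative charge, and to an ethyl group whose carbon C9 stands on sulfur and whose end carbon C4 bears the hydrogen H4. Each reactant is a free sulfonium ylide. In the trifluoromethyl member and the 4-pyridyl member alike, H4-C7 forms, H4-C4 breaks and C9-S8 breaks, while C4-C9 rises to a double bond. The one group that is changed is the third substituent on sulfur. In the trifluoromethyl member it is a trifluoromethyl group, with C1 the carbon bearing three fluorines. In the 4-pyridyl member it is a 4-pyridyl group, with C1 the pyridine ring carbon opposite the nitrogen. Either group is bound through C1 directly to S8, the atom at which C9-S8 breaks, and C1 stands outside the five reacting centres H4, C4, C9, S8 and C7. The products are ethene, from C9 and C4, and a sulfide in which S8 holds the changed group and a methyl group built from C7 and the former H4.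

Each structure is the one optimised in the gas phase, with the solvent model added by a single-point calculation; for either member a barrier is the height above the reactant at its lowest located minimum; every barrier below is an electronic energy at B3LYP-D3(BJ)/def2-SVP; a gap is called only where it is larger than 1.0 kcal/mol. For the trifluoromethyl member the barrier in the gas phase is 13.3 kcal/mol, for the 4-pyridyl member it is 11.2 kcal/mol; between the two lies a gap of 2.1 kcal/mol, the 4-pyridyl member being the lower. In a conductor-like polarizable continuum model of toluene one finds a barrier of 14.2 kcal/mol for the trifluoromethyl member and of 12.1 kcal/mol for the 4-pyridyl member: the 4-pyridyl member has the lower barrier, by 2.1 kcal/mol. The barriers move by +0.9 kcal/mol for the trifluoromethyl member and by +0.9 kcal/mol for the 4-pyridyl member between the gas phase and the conductor-like model of toluene: taken as the 4-pyridyl member's barrier less the trifluoromethyl member's, the gap is -2.1 kcal/mol before the change and after, the same to the tenth. For the 51 pairs counted in this class, which 49 reactions make up, barriers move by 0.6 kcal/mol in the median, gaps by 0.1 kcal/mol, each taken without its sign; in eight of ten pairs the gap moves by 0.5 kcal/mol at most; taken over the 17 pairs whose gap is called in the gas phase: the same order in the conductor-like model of toluene in 15, the other order in none, too close to call in 2; this pair is among those counted. When a further pair of the class is taken up, the gap in the gas phase carries over to the conductor-like model of toluene as it is, within 0.5 kcal/mol in eight cases of ten; a single barrier is another matter: its median move, 0.6 kcal/mol, is at least twice the gap's, 0.1 kcal/mol; the 0.5 kcal/mol comes from the spread of the gaps' moves and says nothing of the error of the continuum model. This pair's gap moves by 0.0 kcal/mol, within the allowance of 0.5 kcal/mol; and the order stands: the lower barrier is the 4-pyridyl member's in the gas phase and in the conductor-like model of toluene.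

How often such an estimate holds was counted on some computed cases of the class; for further cases it may hold less often.

Outside that comparison, on the same geometries, the more reliable ωB97M-V/def2-TZVP gives gas-phase barriers of 21.9 kcal/mol for the trifluoromethyl member and 20.6 kcal/mol for the 4-pyridyl member.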